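On the left of `Brc1ccc(CC[S@H+:5][SiH2-:8])cc1>>Brc1ccc(CC[S:5][SiH3:8])cc1`, S5 carries three things: H5, Si8 and a two-carbon chain that runs out to a bromophenyl ring. Si8 bears two further hydrogens besides its bond to S5. As drawn, S5 has a formal plus charge and Si8 a formal minus charge, and the two atoms are bonded to each other. The chain and the ring are drawn the same on both sides of the arrow.

As drawn, from left to right, this step is a shift of a hydrogen from sulfur to silicon in the Lewis adduct of a silylene with a single thiol molecule, the second half of the insertion into the S-H bond, computed in the gas phase.

Reading the two sides against each other, Si8-H5 forms and S5-H5 breaks. On the right, S5 and Si8 both stand neutral, and silicon holds three hydrogens. As someone who makes molecules, I want to know a few things about this. How far does H5 have to travel? Which of the two bonds has come further at the transition state? What becomes of the drawn charges? How high is the climb, and where does the step end?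

Start with the position of the hydrogen. H5 begins on sulfur with an S5-H5 distance of 1.35 Å at the reactant end of the path, and it ends on silicon with an Si8-H5 distance of 1.49 Å at the product end of the path. The optimised saddle point has Si8-H5 at 1.64 Å and S5-H5 at 1.66 Å at the transition state.

Now to the bonds themselves: charges are IAO charges and bond orders are Wiberg bond orders in the IAO basis, at B3LYP-D3(BJ)/def2-SVP. The saddle point shows a bond order of 0.56 for Si8-H5 at the transition state and a bond order of 0.40 for S5-H5. Which of the two has come further? At the transition state, S5-H5 and Si8-H5 are about equally far along. In figures, Si8-H5 stands at 60% of its change in bond order at the transition state, and S5-H5 stands at 61% of its change in bond order. The calculation reports a synchronicity of 1.00 at the transition state, and the path runs in one stage.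

Where does that put the saddle point between reactant and product? The two forming and breaking bonds have made 60% of their change in bond order on average at the transition state, and this is a late transition state.

And the drawn plus and minus? On silicon the calculation has a charge of -0.05 e on Si8 at the reactant end of the path, then a charge of 0.20 e on Si8 at the transition state. On sulfur it has a charge of 0.21 e on S5 at the reactant end of the path, then a charge of -0.05 e on S5 at the transition state. The travelling hydrogen carries a charge of 0.08 e on H5 at the reactant end of the path, then a charge of 0.06 e on H5 at the transition state.

That leaves the energy. What follows is enthalpy at ωB97M-V/def2-TZVP on geometries from B3LYP-D3(BJ)/def2-SVP in the gas phase, with each barrier counted from the reactant at its lowest located minimum, wherever nothing else is named. The step has to clear a barrier that comes to 17.0 kcal/mol above the reactant at its lowest located minimum, in enthalpy at ωB97M-V/def2-TZVP//B3LYP-D3(BJ)/def2-SVP in the gas phase. Past the top, the step closes with a reaction energy of -45.5 kcal/mol between the reactant and the product, each at its lowest located minimum, in enthalpy at ωB97M-V/def2-TZVP//B3LYP-D3(BJ)/def2-SVP in the gas phase.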